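`[H]/N=[C:4]1\[C-:9](C)[C:2](C)(C)[NH2+:8]1`

Which bonds change when this ring compound becomes an open chain, and what does each reacting atom bear at the end? The ring in which the bonds change is made of C4, C9, C2 and N8, in the reaction `[H]/N=[C:4]1\[C-:9](C)[C:2](C)(C)[NH2+:8]1>>[H]/N=[C:4](\[C:9](C)=[C:2](C)C)[NH2:8]`. What changes in this step is this: a carbon-nitrogen bond breaks and a carbon-carbon single bond becomes a double bond; the class of this step holds steps that start from one molecule, taken from a public data set and computed anew, that share one pattern of such changes with it. The sorting looks at the changing bonds and at which of them share an atom, at nothing beyond in the molecule; the members hold up to 10 non-hydrogen atoms.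

The reactant is a single neutral molecule that carries two formal charges of opposite sign, both on atoms of its four-membered ring. Going round that ring, C4 is bonded to C9 and to N8, and C2 closes the ring between C9 and N8. C9 carries the formal negative charge and one methyl group. C2 is a saturated carbon with two methyl groups. N8 carries the formal positive charge and two hydrogens. C4 bears an exocyclic nitrogen through a double bond, and that nitrogen bears one hydrogen. In the step, C2-N8 breaks and the ring is lost. C9-C2 rises to a double bond. The product is an open chain with no formal charge on any atom. Its new feature is the tetrasubstituted carbon-carbon double bond between C9 and C2, and C4 now bears N8 as an amino group with its two hydrogens.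

In this class one molecule passes through the saddle point; its barriers here are measured from the minimum at the reactant end of the path, at B3LYP-D3(BJ)/def2-SVP, on that level's own geometries and harmonic frequencies, the gas ideal at 1 atm, 298.15 K. A free energy of activation holds more than the electronic barrier: the changes in zero-point energy and thermal enthalpy, and the entropy change times minus the temperature. This step's barrier is 12.6 kcal/mol in electronic energy and 11.6 kcal/mol in free energy: a correction of -1.0 kcal/mol. Among 74 steps of this class the correction runs from -1.6 kcal/mol to -0.5 kcal/mol in four cases of five, with -1.0 kcal/mol as its median; the step told here lies inside that range. On a further step of the class take 1.0 kcal/mol off the electronic barrier and keep a margin of 0.6 kcal/mol: that held in at least four of five counted steps. Here: 11.6 kcal/mol with the median correction, 11.6 kcal/mol by the calculation: 0.0 kcal/mol apart, inside the margin.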